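`CO[C:4]1=[N:3][CH2:1][CH2:8]1`

Let us begin with carbon C4. C4 carries a methoxy group through its oxygen, holds a double bond to the ring nitrogen N3, and is joined by a single bond to the methylene carbon C8. N3 has one other neighbour, the methylene carbon C1, and C1 is bonded to C8. So C1, N3, C4 and C8 close a four-membered ring, and the methoxy group is the one group on that ring other than hydrogen.

Here is the reaction as drawn: `CO[C:4]1=[N:3][CH2:1][CH2:8]1>>CO[C:4]([N:3]=[CH2:1])=[CH2:8]`.

Stripped of its labels, the ring `COC1=NCC1` opens to the chain `C=NC(=C)OC`. What comes in from outside? Nothing does: count the atoms and you find the same carbons, the same nitrogen, the same oxygen and the same hydrogens on both sides, so this is an isomerisation of one molecule.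

Which bond goes? Walk along the chain on the right. C1 is now a methylene end bound to N3, and C8 is a methylene end bound to C4. These two carbons are bonded on the left and apart on the right, so C8-C1 breaks. That is the one bond that breaks, and no new bond forms between atoms that were apart.

What happens to the double bonds? The ring has one, and the chain has two. N3-C1 rises to a double bond. C8-C4 rises to a double bond as well. C4-N3 drops to a single bond, and it now stands between the two double bonds.

And what stays put? The methoxy group remains on C4 on both sides of the arrow. No hydrogen changes its atom either: C1 and C8 each keep their two hydrogens. You can therefore follow the whole change along the four atoms of the chain, in the order C1, N3, C4, C8.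

Energies are electronic, at B3LYP-D3(BJ)/def2-SVP; the barrier is counted from the minimum at the reactant end of the path; each number in a solvent rests on single points at the gas-phase geometries and is set against the gas phase; 0.5 kcal/mol or less counts as about the same.

The calculation gives this ring opening a barrier of 37.2 kcal/mol in the gas phase.

In acetonitrile the conductor-like model raises the barrier by 0.7 kcal/mol and SMD raises it by 2.1 kcal/mol.

In toluene the conductor-like model raises the barrier by 0.4 kcal/mol and SMD raises it by 1.6 kcal/mol: the first counts as about the same as in the gas phase.

Acetonitrile and toluene leave the barrier about where the other does, 0.3 kcal/mol apart, both in the conductor-like model.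

By charge is meant the IAO charge.

The labelled atoms are C1, N3, C4 and C8, the ring atoms as drawn, and at them C8-C1 breaks, C8-C4 and N3-C1 each rise to a double bond, and C4-N3 drops to a single bond.

Signs aside, the labelled atoms bear about as much charge at the transition state as at the reactant end of the path.

Of every 100 steps computed alike whose labelled atoms bear about as much charge, signs aside, at the transition state, acetonitrile in the conductor-like model lowers the barrier in 51, leaves it about the same in 33 and raises it in 16: this step is one of the 16 with the higher barrier; in SMD acetonitrile raises this step's barrier.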